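In `O=C1CC[N+:5](=[CH2:2])[N-:7]1.O=C(C(F)(F)F)[CH:8]=[CH2:9]>>O=C1CC[N:5]2[CH2:2][CH2:9][C@H:8](C(=O)C(F)(F)F)[N:7]12` two bonds have to be made, C2-C9 and N7-C8. C2-N5 drops to a single bond, and C9-C8 drops to a single bond. No bond breaks outright as drawn.

The step drawn here, read from left to right, is a 1,3-dipolar cycloaddition of an azomethine imine to an alkene.

The left-hand reactant, `O=C1CC[N+:5](=[CH2:2])[N-:7]1`, is a five-membered ring that holds two adjacent nitrogen atoms and a carbonyl group. N5 carries the positive formal charge and the double bond to the methylene carbon C2. N7 carries the negative formal charge and is bonded to N5 and to the carbonyl carbon. The other reactant, `O=C(C(F)(F)F)[CH:8]=[CH2:9]`, has a methylene carbon C9 doubly bonded to C8, and C8 bears the trifluoroacetyl group and one hydrogen. C2 is the atom that takes up C9, and N7 is the atom that takes up C8.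

The product, `O=C1CC[N:5]2[CH2:2][CH2:9][C@H:8](C(=O)C(F)(F)F)[N:7]12`, has two five-membered rings that share a nitrogen-nitrogen bond. N5, C2, C9, C8 and N7 are the atoms of the new ring, and the trifluoroacetyl group stays on C8. The transition state followed here is exo, with the trifluoroacetyl carbonyl group s-cis to the C9-C8 double bond.

Now the path. Energies are given in electronic energy at B3LYP-D3(BJ)/def2-SVP in the gas phase and a barrier is counted from the complex of the two partners, unless something else is named. Charges are IAO charges and bond orders are Wiberg bond orders in the IAO basis.

In the calculated path, the atoms to watch are C2 and C9, with N7 and C8 beside them. 25% into the stretch of the path in which the bonds change, the electronic energy at B3LYP-D3(BJ)/def2-SVP in the gas phase stands at 9.1 kcal/mol above the complex of the two partners; C2-C9 is 2.30 Å long (bond order 0.24), N7-C8 is 2.56 Å long (0.11).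

Where does the transition state lie? 37% of the stretch of the path in which the bonds change lies before the transition state. The calculation assigns that saddle point a barrier of 10.5 kcal/mol at B3LYP-D3(BJ)/def2-SVP in the gas phase, in electronic energy, above the complex of the two partners. Right beside it stands a barrier of 14.1 kcal/mol at ωB97M-V/def2-TZVP//B3LYP-D3(BJ)/def2-SVP in the gas phase, in electronic energy, above the complex of the two partners.

How far have the forming bonds C2-C9 and N7-C8 come at that saddle point, taken as a pair? At the transition state the two forming bonds stand, on average, at 32% of their change in bond order; under 40% counts as early and over 60% as late, so it is early; the per cent of the stretch measures something else, the place on the way. And which of the two has moved on further there? At the transition state, N7-C8 is less advanced than C2-C9.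

Do the two bonds change together, or does one change and then the other? Along the path C2-C9 changes before N7-C8. In the computed path, the path runs in two stages through a single transition state, with no minimum between them.

The atoms to look at now are C2 and N7, each with its new partner. 50% into the stretch of the path in which the bonds change, the electronic energy at B3LYP-D3(BJ)/def2-SVP in the gas phase stands at 6.4 kcal/mol above the complex of the two partners; C2-C9 is 1.76 Å long (bond order 0.76), N7-C8 is 2.41 Å long (0.30). The point at 50% of that stretch is not the path's end: its energy stands 32.4 kcal/mol above the minimum at the product end of the path. The step has a -26.0 kcal/mol reaction energy at B3LYP-D3(BJ)/def2-SVP in the gas phase, in electronic energy, between the minima at the two ends of the path.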